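`C[C@@:4]1(c2ncco2)[CH2:6][C:1](=O)[O:7]1`

Two bonds have to go in this step: C6-C1 breaks and C4-O7 breaks. No atoms that start apart end up bonded. The two remaining ring bonds stay and change in order: C6-C4 rises to a double bond, and O7-C1 rises to a double bond. The whole step, as drawn, is `C[C@@:4]1(c2ncco2)[CH2:6][C:1](=O)[O:7]1>>C[C:4](c1ncco1)=[CH2:6].O=[C:1]=[O:7]`.

The reactant `C[C@@:4]1(c2ncco2)[CH2:6][C:1](=O)[O:7]1` is a four-membered cyclic ester. Its ring atoms are the carbonyl carbon C1, the methylene carbon C6, the quaternary carbon C4 and the ring oxygen O7, which is joined to both C4 and C1. C1 carries one further oxygen as its carbonyl group, and C6 carries two hydrogens and no other substituent. C4 is the substituted ring atom: it bears a methyl group and an oxazole ring, and it is the one stereocentre of the molecule, drawn with a defined configuration. The oxazole is a five-membered ring with one nitrogen and one oxygen. Its link to C4 runs through the ring carbon that stands between those two heteroatoms.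

Two molecules leave the step. One is `[CH2:6]=[C:4](C)c1ncco1`, whose alkene carbons are C4 and C6. C6 is its methylene end, with the two hydrogens it had in the reactant. C4 is the inner alkene carbon and keeps the methyl group and the oxazole ring, so the oxazole now stands directly on the double bond, and no stereocentre is left at C4. The other product is `O=[C:1]=[O:7]`, carbon dioxide, built from C1, O7 and the carbonyl oxygen, with O7 and the carbonyl oxygen as the two oxygens on C1. Every atom of the reactant is found in one of these two products, and no hydrogen moves between atoms.

30 reactions that we have computed ourselves make up a card of this reaction's class: each, as drawn, a loss of carbon dioxide from a beta-lactone ([2+2] cycloreversion to an alkene), each with a path that joins its two ends; all of them start from a 4,4-disubstituted beta-lactone, and vary in the group on the ring carbon of the beta-lactone that bears the ring oxygen and a methyl group. The level is ωB97M-V/def2-TZVP//B3LYP-D3(BJ)/def2-SVP in the gas phase, the energies are electronic, and a barrier counts from the minimum at the reactant end of the path. From 36.6 kcal/mol to 41.0 kcal/mol run the middle eight tenths of the card's barriers; the median of all is 38.9 kcal/mol. How far such an estimate carries, the members show: left out in turn and given the median of the others, they are missed by 1.5 kcal/mol on the mean; for 70% of them the estimate lies within two kcal/mol. The card's estimate for this reaction, made without it, comes to 38.9 kcal/mol. Its calculated barrier is 37.6 kcal/mol. That lies inside the span of the card's middle eight tenths. The estimate missed by 1.3 kcal/mol, too high; that is about as large as the card's mean error of 1.5 kcal/mol. At the saddle point, C6-C1: between 1.69 Å and 1.76 Å in eight of ten of the card's reactions, 1.73 Å by the card's estimate, 1.71 Å in the calculation; C4-O7: between 2.18 Å and 2.29 Å in eight of ten of the card's reactions, 2.23 Å by the card's estimate, 2.27 Å in the calculation. By how far its bonds have changed, this is a central transition state.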